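`C[Si](C)(C)C[C:2]1=[CH:1][CH2:3][O:4][S@@:5](=O)[CH2:8]1`

The bonds that have to go are C8-S5 and C3-O4, both in the ring of the sultine on the left of this drawing: `C[Si](C)(C)C[C:2]1=[CH:1][CH2:3][O:4][S@@:5](=O)[CH2:8]1>>C[Si](C)(C)C[C:2]([CH:1]=[CH2:3])=[CH2:8].O=[S:5]=[O:4]`.

As drawn, from left to right, this step is a retro-hetero-Diels-Alder loss of sulfur dioxide from a sultine to a diene.

Walk round the ring with the labels in hand. S5 carries an oxygen of its own outside the ring and is joined to O4 and to C8. O4 goes on to C3, a methylene carbon, and C3 goes on to C1. C1 is double-bonded to C2, C2 is joined to C8, and C8 leads back to S5. That makes six ring atoms, and the trimethylsilylmethyl group stands on C2.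

The drawing joins no new pair of atoms in this step; apart from breaking C8-S5 and C3-O4, it only changes bond orders. C8-C2 rises to a double bond. C1-C3 rises to a double bond. C2-C1 drops to a single bond. O4-S5 rises to a double bond, and S5 departs with both its oxygens as `O=S=O`. The carbons C8, C2, C1 and C3 remain as the backbone of the diene `C=CC(=C)C[Si](C)(C)C`. At the saddle point the reacting atoms form a ring of six atoms, and its shape is endo.

As a synthetic chemist I have plain questions about this. How high is the climb to that saddle point? From which starting point is it counted? How far does the number move when the same structures go to other levels? Where does the step end up in energy?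

Energies are given in electronic energy at ωB97M-V/def2-TZVP//B3LYP-D3(BJ)/def2-SVP in the gas phase, unless something else is named, and a barrier is counted from the reactant at its lowest located minimum. On that footing the sultine faces a barrier of 23.5 kcal/mol in electronic energy above the reactant at its lowest located minimum at ωB97M-V/def2-TZVP//B3LYP-D3(BJ)/def2-SVP in the gas phase.

The path itself starts from a minimum of its own. From that end, the saddle point carries a barrier of 23.6 kcal/mol in electronic energy above the minimum at the reactant end of the path at ωB97M-V/def2-TZVP//B3LYP-D3(BJ)/def2-SVP in the gas phase.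

Now the level. The structures stay put, and only the method behind the energy changes.

With the saddle point and the minima on both sides kept as optimised at B3LYP-D3(BJ)/def2-SVP, the barrier in electronic energy above the reactant at its lowest located minimum in the gas phase comes to 19.5 kcal/mol at B3LYP-D3(BJ)/def2-SVP, 14.3 kcal/mol at B3LYP-D3(BJ)/def2-TZVP, 24.6 kcal/mol at M06-2X/def2-TZVP, 22.4 kcal/mol at ωB97X-D/def2-TZVP and 23.5 kcal/mol at ωB97M-V/def2-TZVP.

Each of these can be read against the number from the level that made the geometries. In the first comparison, set against B3LYP-D3(BJ)/def2-SVP, B3LYP-D3(BJ)/def2-TZVP//B3LYP-D3(BJ)/def2-SVP lowers the barrier, counted from the reactant at its lowest located minimum, by 5.2 kcal/mol, both in electronic energy in the gas phase. Next, set against B3LYP-D3(BJ)/def2-SVP, M06-2X/def2-TZVP//B3LYP-D3(BJ)/def2-SVP raises the barrier, counted from the reactant at its lowest located minimum, by 5.1 kcal/mol, both in electronic energy in the gas phase. And for the third, set against B3LYP-D3(BJ)/def2-SVP, ωB97X-D/def2-TZVP//B3LYP-D3(BJ)/def2-SVP raises the barrier, counted from the reactant at its lowest located minimum, by 2.9 kcal/mol, both in electronic energy in the gas phase.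

That leaves the far end of the path, with the diene and the sulfur dioxide.

The step has a reaction energy of 8.8 kcal/mol in electronic energy between the minima at the two ends of the path at ωB97M-V/def2-TZVP//B3LYP-D3(BJ)/def2-SVP in the gas phase.

The same two ends show a reaction energy of 10.7 kcal/mol in electronic energy between the minima at the two ends of the path at B3LYP-D3(BJ)/def2-SVP in the gas phase.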